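`O=[S@@:6](c1ccoc1)[O:8][CH2:1][C:3]#[CH:9]`

The bonds you have to make and break are C9-S6, which forms, and C1-O8, which breaks, and you can find both in this reaction: `O=[S@@:6](c1ccoc1)[O:8][CH2:1][C:3]#[CH:9]>>O=[S:6](c1ccoc1)([CH:9]=[C:3]=[CH2:1])=[O:8]`. As drawn, from left to right, this step is a [2,3] rearrangement of a propargyl sulfinate to an allenyl sulfone. What are you looking at in the reactant, `[CH:9]#[C:3][CH2:1][O:8][S@@:6](=O)c1ccoc1`? S6 is a stereocentre as drawn, and it carries three groups: an oxo oxygen, a furan ring joined at a ring carbon that is not next to the ring oxygen, and O8. From O8 the chain runs to the methylene carbon C1, then to C3, and C3 is joined by a triple bond to the terminal carbon C9, which bears one hydrogen. Where does the new bond land? On the alkyne's terminal carbon, C9, while O8 stays on S6. At the saddle point the reacting atoms S6, O8, C1, C3 and C9 form a ring of five atoms. What is new in the product, `[CH2:1]=[C:3]=[CH:9][S:6](=O)(=[O:8])c1ccoc1`? O8-S6 rises to a double bond, and S6 now bears two oxo oxygens beside C9 and the furan ring. C3-C1 rises to a double bond and C9-C3 is drawn double in place of triple: C9, C3 and C1 form an allene, with one hydrogen on C9 and two on C1. Barriers from the reactant at its lowest located minimum, in electronic energy, in the gas phase, on geometries optimised at B3LYP-D3(BJ)/def2-SVP. At M06-2X/def2-TZVP this step's barrier is 30.8 kcal/mol, at ωB97M-V/def2-TZVP 28.2 kcal/mol: a move by -2.6 kcal/mol. The moves of 85 steps computed alike in its class have the median -2.7 kcal/mol; the middle eight tenths reach from -3.8 kcal/mol to -1.9 kcal/mol: this step lies inside that span. In eight of ten or more of these steps the class's median, added to the barrier at M06-2X/def2-TZVP, gave the barrier at ωB97M-V/def2-TZVP to within 1.1 kcal/mol: on a next step of the class computed alike allow for that much. With no median added, this step's two barriers, 30.8 kcal/mol and 28.2 kcal/mol, are 2.6 kcal/mol apart; with the median added the sum reads 28.1 kcal/mol and misses by 0.1 kcal/mol: within the allowance. This step is one of the 85 steps counted.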